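`CC(C)(C)[B@H-:7](C)[N+:3](C)=[CH2:6]`

H7-C6 has to be made and B7-H7 has to be broken in the step `CC(C)(C)[B@H-:7](C)[N+:3](C)=[CH2:6]>>CC(C)(C)[B:7](C)[N:3](C)[CH3:6]`. As drawn, from left to right, this step is a hydride shift from boron to carbon in the Lewis adduct of a borane and an imine. The step starts from the Lewis adduct of the borane and the imine, and the B-N bond stays; the saddle point and the path are computed here for that adduct alone, in the gas phase. On the left stands `[CH2:6]=[N+:3](C)[B@@H-:7](C)C(C)(C)C`, a single molecule with a formal negative charge on B7 and a formal positive charge on N3. B7 is a four-coordinate boron that bears H7, N3, a methyl group and a tert-butyl group. C6 is a methylene end with two hydrogens of its own and a double bond to N3. On the right stands `C[B:7]([N:3](C)[CH3:6])C(C)(C)C`, a single neutral molecule in which neither B7 nor N3 carries a formal charge. The new bond H7-C6 gives C6 a third hydrogen, and that methylene end becomes a methyl group. B7-H7 is lost, and the boron atom B7 becomes three-coordinate. C6-N3 drops to a single bond. On the product side, N3 bears two methyl groups, one of them built on C6. Each reaction energy is the difference between the reactant and the product, each at its lowest located minimum: what the product side has, less what the reactant side has; energies, geometries and harmonic frequencies alike come from B3LYP-D3(BJ)/def2-SVP, gas phase; in this class one molecule becomes another. This step's reaction energy: -29.7 kcal/mol in electronic energy, -28.0 kcal/mol with zero-point energy; the correction is +1.7 kcal/mol. Every vibration keeps some energy even at absolute zero, its zero-point energy; as many molecules leave as entered, and what changes is how stiff the vibrations are. Whatever the class, over 14,077 computed steps in which one molecule becomes another, the largest with 26 non-hydrogen atoms, the median of the corrections is 0.0 kcal/mol and four in five fall between -0.9 kcal/mol and +1.8 kcal/mol; so a step of no known class is estimated by its electronic reaction energy unchanged, with 1.8 kcal/mol as the margin. Within the class, over 90 counted steps, the correction has its median at +1.8 kcal/mol; +1.1 kcal/mol to +2.8 kcal/mol holds four of five; the step told here stands inside that range. The class's rule gives a further step's reaction energy with zero-point energy as its electronic reaction energy plus 1.8 kcal/mol, give or take 1.0 kcal/mol, that range's farthest reach from its median; such a margin covers the correction alone and says nothing of how accurate either reaction energy is. On this step the coarser rule adds nothing: -29.7 kcal/mol against -28.0 kcal/mol computed, 1.7 kcal/mol apart, inside the coarser rule's margin of 1.8 kcal/mol. With the class's median instead, -29.7 kcal/mol plus 1.8 kcal/mol makes -27.9 kcal/mol, 0.1 kcal/mol away from the computed -28.0 kcal/mol, inside the class's margin of 1.0 kcal/mol; the nearer estimate is the class's.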